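Question: in the reaction `CC(=O)[N-:8][N+:4](C)=[CH2:7].COC(=O)O[CH:1]=[CH2:3]>>COC(=O)O[C@H:1]1[CH2:7][N:4](C)[N:8](C(C)=O)[CH2:3]1`, which bonds change, and what barrier does the step carry?

In `CC(=O)[N-:8][N+:4](C)=[CH2:7]`, N8 bears an acetyl group and a formal negative charge, and its neighbour N4 bears a methyl group and a formal positive charge. N4 is joined by a double bond to C7, a methylene end. In `COC(=O)O[CH:1]=[CH2:3]`, C1 bears one hydrogen and the oxygen of the methoxycarbonyloxy group, and a double bond joins it to C3, a second methylene end.

The step drawn here, read from left to right, is a 1,3-dipolar cycloaddition of an azomethine imine to an alkene.

The two ends of the dipole are C7 and N8, and the two alkene carbons are C1 and C3. C7-C1 forms, to the carbon with the oxygen substituent, and N8-C3 forms, to the terminal methylene carbon, in the same step. C7-N4 drops to a single bond, and C1-C3 drops to a single bond. The transition state of this step has the exo shape, with the methoxycarbonyloxy group as reference group. The product `COC(=O)O[C@H:1]1[CH2:7][N:4](C)[N:8](C(C)=O)[CH2:3]1` holds a new five-membered ring, both of its nitrogens are formally neutral, and C1 is a stereocentre bearing its hydrogen and the methoxycarbonyloxy group.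

B3LYP-D3(BJ)/def2-SVP for energies, geometries and harmonic frequencies alike, ideal gases at 298.15 K and 1 atm each; in this class two molecules meet at the saddle point, and barriers count from the separated molecules. To the electronic barrier are added the changes in zero-point energy and thermal enthalpy and the entropy term, which is minus the temperature times the change in entropy. For this step the calculation gives 7.2 kcal/mol in electronic energy and 21.7 kcal/mol in free energy: its correction is +14.5 kcal/mol. Two molecules become one unit at the saddle point, so free motion turns into vibration: the entropy term alone comes to +13.8 kcal/mol. Four in five of 101 counted steps of the class show a correction from +13.8 kcal/mol to +15.4 kcal/mol, median +14.6 kcal/mol; this step's correction lies inside that range. The rule to carry over: electronic barrier plus 14.6 kcal/mol gives the barrier in free energy, within 0.8 kcal/mol for at least four in five counted steps. Here: 7.2 kcal/mol plus 14.6 kcal/mol makes 21.8 kcal/mol, against 21.7 kcal/mol computed: 0.1 kcal/mol apart, inside the margin.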